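`FC(F)(F)[C:5]#[N+:4][O-:9].C[C:8](C)=[CH2:1]`

You start with the two bonds that have to be made, C5-C8 and O9-C1, in this reaction: `FC(F)(F)[C:5]#[N+:4][O-:9].C[C:8](C)=[CH2:1]>>C[C:8]1(C)[C:5](C(F)(F)F)=[N:4][O:9][CH2:1]1`. The step drawn here, read from left to right, is a 1,3-dipolar cycloaddition of a nitrile oxide to an alkene. What are you looking at on the left? One molecule is `[O-:9][N+:4]#[C:5]C(F)(F)F`, the nitrile oxide: C5 is triple-bonded to N4, N4 carries the formal plus charge, and O9, bonded to N4, carries the formal minus charge. C5 also bears the trifluoromethyl group. Its partner, `[CH2:1]=[C:8](C)C`, is isobutene, with the double bond C8-C1: C8 bears two methyl groups, and C1 is the methylene end. Which end of the alkene meets which end of the nitrile oxide? The carbon C5 bonds to C8, the carbon with the two methyl groups, and the oxygen O9 bonds to the methylene end C1. What becomes of the multiple bonds? C5-N4 becomes a double bond, and C8-C1 drops to a single bond. Now look at the right: `C[C:8]1(C)[CH2:1][O:9][N:4]=[C:5]1C(F)(F)F` has a ring of five atoms, running C1, O9, N4, C5, C8, and carries no formal charges. The level is B3LYP-D3(BJ)/def2-SVP throughout, and the kind of energy is electronic; barriers are heights above the separated molecules; nothing was optimised in a solvent model: the gas-phase geometries are kept, and the energy in such a model is computed on them as they are. This step's barrier stands at 9.5 kcal/mol in the gas phase and at 10.5 kcal/mol in a conductor-like polarizable continuum model of acetonitrile: the change of medium shifts the barrier by +1.0 kcal/mol. Taking the 1,540 counted steps of the class together, the barrier shifts by a median of +1.6 kcal/mol, in eight of ten steps by +0.8 kcal/mol to +3.0 kcal/mol; this step, itself counted, lies within that span. If a further step of this class is in question, the class's rule gives that step's barrier in the conductor-like model of acetonitrile as the one in the gas phase plus 1.6 kcal/mol, plus or minus 1.4 kcal/mol (so far does the span reach from its median); the margin tells how well the one medium's barrier can stand in for the other's, nothing on the continuum model's accuracy; with 1.4 kcal/mol of margin on 1.6 kcal/mol, eight cases of ten share the sign of the shift, while its size runs from +0.8 kcal/mol to +3.0 kcal/mol. On the present step 9.5 kcal/mol plus 1.6 kcal/mol comes out at 11.1 kcal/mol, and the calculation in the conductor-like model of acetonitrile has 10.5 kcal/mol; the two lie 0.6 kcal/mol apart, inside the margin; the barrier in the gas phase, left as it is, lies 1.0 kcal/mol from the value computed in the conductor-like model of acetonitrile.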